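How far along its path does the saddle point of the step below lie, and does the step go with its class?

The reactant `CO[C:2]1=[C:1](C)[C@H:9]2[C:5](C(F)(F)F)=[CH:11][C@@H:7]1[C:3](=O)[O:4]2` bears a methoxy group on C2 and a methyl group on C1, and these two carbons are joined by a double bond. A trifluoromethyl group stands on C5, which is joined by a double bond to C11, and C11 carries one hydrogen. C7 and C9 are the two bridgehead carbons, each with one hydrogen. The neighbours of C7 are C2, C11 and C3; the neighbours of C9 are C1, C5 and O4. C3 is a carbonyl carbon, and its single bond to O4 completes a lactone link between the bridgeheads. Next to C7 there is thus the methoxy-bearing carbon C2, and next to C9 stand the methyl-bearing carbon C1 and the trifluoromethyl-bearing carbon C5. Three bridges of two atoms each run between C7 and C9: C2-C1, C11-C5 and O4-C3. Any two of these bridges make a six-membered ring with the bridgeheads.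

The step as drawn is `CO[C:2]1=[C:1](C)[C@H:9]2[C:5](C(F)(F)F)=[CH:11][C@@H:7]1[C:3](=O)[O:4]2>>O=[C:3]=[O:4].CO[c:2]1[cH:7][cH:11][c:5](C(F)(F)F)[cH:9][c:1]1C`.

The step drawn here, read from left to right, is a retro-Diels-Alder loss of carbon dioxide from the bicyclic adduct of a 2-pyrone and an alkyne.

Two bonds break: C7-C3 breaks, and C9-O4 breaks. No bond forms between atoms that are unbonded in the reactant, and every hydrogen stays on its carbon. C3 and O4 leave with the carbonyl oxygen as `O=[C:3]=[O:4]`. O4-C3 rises to a double bond. The six carbons C7, C2, C1, C9, C5 and C11 stay joined as the benzene ring of `CO[c:2]1[cH:7][cH:11][c:5](C(F)(F)F)[cH:9][c:1]1C`, where C5 stands opposite C2, the methyl group on C1 stands beside the methoxy group on C2, and C7, C11 and C9 each carry a hydrogen. C7-C11, C7-C2, C5-C9 and C9-C1 are single bonds in the reactant and bonds of the benzene ring in the product. C11-C5 and C2-C1 are double bonds in the reactant and bonds of that same ring in the product. How far have C7-C3 and C9-O4 come at the saddle point?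

Energies are electronic, at B3LYP-D3(BJ)/def2-SVP in the gas phase, counted from the minimum at the reactant end of the path; how far a bond has come means the share made of its change in Wiberg bond order between the path's two ends. 11.6 kcal/mol is the barrier, -55.3 kcal/mol the reaction energy. The saddle point in numbers: C7-C3 1.70 Å (bond order 0.71) and C9-O4 1.91 Å (bond order 0.46). There the two breaking bonds have come 35% of their way on the mean; in its class, 372 steps computed alike, the median is 39% and eight of ten lie between 36% and 41%: this step lies at the lower edge of that span, within a point of its end. These steps split at their median reaction energy, -53.4 kcal/mol: the more downhill half has its saddle points at a median of 39%, the other half at 39%: within a point of each other: in this class the two halves do not part; this step is of the more downhill half. Three classes computed alike, in the order of their median reaction energies, each with that median and with the median of how far the bonds have come at its saddle points: this step's class, 372 steps: -53.4 kcal/mol, 39%; a loss of carbon dioxide from a beta-lactone ([2+2] cycloreversion to an alkene), 170 steps: -14.9 kcal/mol, 59%; a retro-hetero-Diels-Alder loss of sulfur dioxide from a sultine to a diene, 276 steps: +7.3 kcal/mol, 55%. Of every 100 steps of this step's class 0 have the bond in C7-C3's place further along at the saddle point, 83 the one in C9-O4's place, and in 17 the two are level or no call can be made; in this step C9-O4 is the further along. A next step of this step's class has 3 points to allow for around the class's median: eight of ten or more of its steps keep within that.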